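We start with the ring of reacting atoms at the saddle point, six atoms in all, and to read it we put the whole reaction on the board: `c1ccc([C:2]2=[CH:3][CH:6]=[CH:7]C2)cc1.CC(=O)[C:9]#[CH:1]>>CC(=O)[C:9]1=[CH:1][C@H:7]2C[C@:2]1(c1ccccc1)[CH:3]=[CH:6]2`. Going round that ring at the saddle point we meet C7, C1, C9, C2, C3 and C6.

Now the drawn molecules. The left-hand molecule has a five-membered ring with double bonds C2-C3 and C6-C7, an unlabelled methylene carbon closing the ring, and a phenyl group on C2. Its partner is an alkyne, C9 and C1, with an acetyl group on C9. Two bonds form, C7-C1 and C2-C9. C6-C3 rises to a double bond, while C7-C6 and C3-C2 each drop to a single bond. The triple bond C1-C9 is drawn double in the product.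

The step drawn here, read from left to right, is a Diels-Alder reaction with an alkyne as the dienophile. Turning an acyl group about its bond to the alkyne carbon can give more than one saddle point, and only one of them is given here, so its barrier is not shown to be the lowest; in a check of twelve reactions of ester and ketone alkynes (b3lyp-d3bj with def2-svp, three starts each, one group turned) two or three were found, the next about as high as the lowest on ten.

The saddle point and the minima on both sides are optimised at B3LYP-D3(BJ)/def2-SVP, and each other level here is a single point on those structures. How high is the barrier at the level of the geometry? And how far does the number differ when other levels are applied to this one saddle point?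

We need a convention before any energy: energies are given in electronic energy at B3LYP-D3(BJ)/def2-SVP in the gas phase and a barrier is counted from the separated molecules, unless something else is named.

We take the shifts before the barriers, and we begin with the level that shares its basis set with the geometry's own level. From B3LYP-D3(BJ)/def2-SVP to ωB97X-D/def2-SVP//B3LYP-D3(BJ)/def2-SVP the barrier, counted from the separated molecules, rises by 5.5 kcal/mol; both barriers are in electronic energy in the gas phase. Our second level has a different functional and a different basis set: from B3LYP-D3(BJ)/def2-SVP to ωB97M-V/def2-TZVP//B3LYP-D3(BJ)/def2-SVP the barrier, counted from the separated molecules, rises by 8.6 kcal/mol; both barriers are in electronic energy in the gas phase. The third level also differs in both respects: from B3LYP-D3(BJ)/def2-SVP to M06-2X/6-31G(d)//B3LYP-D3(BJ)/def2-SVP the barrier, counted from the separated molecules, rises by 4.8 kcal/mol; both barriers are in electronic energy in the gas phase.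

Now the barriers themselves. For the level of the geometry, we write down a 4.6 kcal/mol barrier above the separated molecules, in electronic energy at B3LYP-D3(BJ)/def2-SVP in the gas phase. The first single point gives a 10.1 kcal/mol barrier above the separated molecules, in electronic energy at ωB97X-D/def2-SVP//B3LYP-D3(BJ)/def2-SVP in the gas phase. The second gives a 13.2 kcal/mol barrier above the separated molecules, in electronic energy at ωB97M-V/def2-TZVP//B3LYP-D3(BJ)/def2-SVP in the gas phase. For the third we have a 9.4 kcal/mol barrier above the separated molecules, in electronic energy at M06-2X/6-31G(d)//B3LYP-D3(BJ)/def2-SVP in the gas phase.

One more question stays on the board: what energy separates the two sides of the step? For the level of the geometry, we note a -34.6 kcal/mol reaction energy between the separate, relaxed molecules of the two sides, in electronic energy at B3LYP-D3(BJ)/def2-SVP in the gas phase. The first single point gives a -41.5 kcal/mol reaction energy between the separate, relaxed molecules of the two sides, in electronic energy at ωB97X-D/def2-SVP//B3LYP-D3(BJ)/def2-SVP in the gas phase. The second gives a -36.4 kcal/mol reaction energy between the separate, relaxed molecules of the two sides, in electronic energy at ωB97M-V/def2-TZVP//B3LYP-D3(BJ)/def2-SVP in the gas phase. For the third we have a -38.1 kcal/mol reaction energy between the separate, relaxed molecules of the two sides, in electronic energy at M06-2X/6-31G(d)//B3LYP-D3(BJ)/def2-SVP in the gas phase.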